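How far along its path does the saddle point of the step `FC(F)(F)[C:4]([O:9][CH2:2][C:7]#[CH:6])=[CH2:3]>>FC(F)(F)[C:4](=[O:9])[CH2:3][CH:6]=[C:7]=[CH2:2]` lie, and where does that place this step among others of its class?

The bond to be made is C3-C6, and the bond to be broken is O9-C2. C3-C6 forms between the two ends of a chain of reacting atoms, and O9-C2 breaks in the same step. As drawn, from left to right, this step is a propargyl Claisen-type [3,3]-sigmatropic rearrangement to an allene.

The reactant `[CH:6]#[C:7][CH2:2][O:9][C:4](=[CH2:3])C(F)(F)F` is an ether with two different carbon arms on O9. One arm is a vinyl unit: O9 is bonded to C4, and C4 carries a double bond to the terminal methylene carbon C3. The other arm is a propargyl unit: O9 is bonded to the methylene carbon C2, C2 to the alkyne carbon C7, and C7 by a triple bond to the terminal carbon C6. Read along the chain, the six reacting atoms run C3, C4, O9, C2, C7, C6, with C3 and C6 at its two ends.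

The product `[CH2:2]=[C:7]=[CH:6][CH2:3][C:4](=[O:9])C(F)(F)F` is a ketone. O9 stays on C4 as the carbonyl oxygen, C3 is a methylene carbon between C4 and C6, and C6, C7 and C2 make up the allene unit, with C2 as its terminal methylene carbon.

Four further bonds change their order in the drawn structures. C4-O9 rises to a double bond, and C3-C4 drops to a single bond. C2-C7 rises to a double bond, and C7-C6 drops from a triple to a double bond. At the saddle point the reacting atoms form a ring of six atoms.

As for what the reacting atoms bear, the one substituent other than hydrogen is the trifluoromethyl group on C4. It stays on C4 through the step, and in the product it stands directly on the carbonyl carbon. Its own carbon is bonded to C4 and is not one of the reacting atoms. C3 bears two hydrogens on both sides of the reaction, C2 likewise bears two, C6 bears one, and C7 bears none.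

Energies are electronic, at B3LYP-D3(BJ)/def2-SVP in the gas phase, counted from the minimum at the reactant end of the path; how far a bond has come means the share made of its change in Wiberg bond order between the path's two ends. The barrier comes to 22.5 kcal/mol, the reaction energy to -24.5 kcal/mol. The saddle point has C3-C6 at 2.18 Å (bond order 0.34) and O9-C2 at 1.80 Å (bond order 0.52). 39%: so far, on the mean, the two forming and breaking bonds have come at the saddle point; over 120 steps of the class, computed alike, the median is 38%, and the middle eight tenths run from 32% to 41%: this step lies inside that span. Up to a reaction energy of -24.9 kcal/mol, their median, these steps make up the more downhill half, with saddle points at a median of 37%; the other half at 40%: in this class the bonds have come less far at the saddle points of the more downhill steps; this step is of the less downhill half. Its class beside two others computed alike, in the order of their median reaction energies; each gives that median and the median of how far the bonds have come at the saddle points: 405 steps of the kind a 1,3-dipolar cycloaddition of a sulfine (a thiocarbonyl oxide) to an alkyne: -57.5 kcal/mol, 30%; this step's own class, 120 steps: -24.9 kcal/mol, 38%; 34 steps of the kind a Nazarov cyclisation: -2.8 kcal/mol, 45%. At the more reliable ωB97M-V/def2-TZVP the median reaction energy for the 1,3-dipolar cycloaddition of a sulfine to an alkyne would be about -50 kcal/mol in place of -57.5 kcal/mol.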